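A forecaster looking at this step could see the drawn structures, the bonds that change, the level of theory and the medium; it could see no number from the calculation, neither an energy nor a length. The step as drawn is `C=[C-:6]/[NH+:3]=[C:9](\C)O.C[CH2:5]C>>C=[C:6]([NH:3][CH:9](C)O)[CH:5](C)C`. Partner A is `C=[C-:6]/[NH+:3]=[C:9](\C)O`, which bears N3, C6 and C9, and partner B is `C[CH2:5]C`, which bears C5 and H5.

In partner A, N3 carries a positive formal charge and is double-bonded to C9, while C6 carries a negative formal charge and bears a methylene end. C9 also bears a methyl group and a hydroxyl group. In partner B, C5 is the middle carbon of a three-carbon chain, and H5 is one of its hydrogens. Reading across the arrow, C5-C6 forms, C9-H5 forms and C5-H5 breaks, while C9-N3 drops to a single bond. In the product, C6 keeps its methylene end and carries both N3 and C5, and C9 carries N3, the methyl group, the hydroxyl group and the former H5.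

The forecaster pictured H5 moving from C5 to C9 in a hydride-like fashion. It reasoned that partner A should be very reactive, with a vinyl carbanion next to an iminium. The forecaster argued that partner B should push the other way, since a hydride-like transfer from an unactivated secondary carbon should cost a great deal. The forecaster concluded that its figure for the barrier should come from weighing these two pushes against each other. The forecaster reasoned that the transfer should be roughly synchronous, because the hydrogen would be shared between two carbons of similar radius and the step should be strongly exothermic. It expected C5-H5 to be stretched and C9-H5 to be still long. It also expected a central transition state, with C5-C6 only partly formed.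

The saddle point of this step carries a single imaginary frequency of 1428i cm-1, and along the path the bonds change in one stage. Geometry is the first thing to examine. The bond that H5 leaves appears with a C5-H5 distance of 1.10 Å at the reactant end of the path and a C5-H5 distance of 1.38 Å at the transition state. The forecast of 1.38 Å for C5-H5 is exactly the calculated value and counts as a hit. The bond that H5 enters appears with a C9-H5 distance of 1.11 Å at the product end of the path and a C9-H5 distance of 1.36 Å at the transition state. For this contact, the forecast of 1.40 Å for C9-H5 is 0.04 Å longer than the calculated value and counts as a hit. For the carbon-carbon contact the calculation has a C5-C6 distance of 2.54 Å and a C5-C6 distance of 1.52 Å at the product end of the path.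

Energies are the next matter. The level is ωB97M-V/def2-TZVP//B3LYP-D3(BJ)/def2-SVP in the gas phase and the energies are given in electronic energy, unless something else is named; a barrier is counted from the complex of the two partners. The frontier orbitals of the partners open this part of the account. Partner A has the HOMO of partner A at -4.6 eV at B3LYP-D3(BJ)/def2-SVP and the LUMO of partner A at -1.1 eV at B3LYP-D3(BJ)/def2-SVP. Partner B has the HOMO of partner B at -8.9 eV at B3LYP-D3(BJ)/def2-SVP and the LUMO of partner B at 1.6 eV at B3LYP-D3(BJ)/def2-SVP. The gap from the HOMO of partner A to the LUMO of partner B at B3LYP-D3(BJ)/def2-SVP, 6.1 eV, is smaller than the gap from the HOMO of partner B to the LUMO of partner A at B3LYP-D3(BJ)/def2-SVP, 7.7 eV. For the step overall, the optimised minima give a reaction energy in electronic energy between the minima at the two ends of the path at ωB97M-V/def2-TZVP//B3LYP-D3(BJ)/def2-SVP in the gas phase that comes to -61.4 kcal/mol.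

The cost of the saddle point can be divided between the partners and their contact. The electronic distortion energy of partner B at B3LYP-D3(BJ)/def2-SVP in the gas phase, 27.4 kcal/mol, is smaller than that of partner A, 32.3 kcal/mol. The 32.3 kcal/mol of electronic energy to distort partner A, the 27.4 kcal/mol of electronic energy to distort partner B and the electronic interaction energy of -26.1 kcal/mol between them add up to the barrier of 33.6 kcal/mol in electronic energy above the separated molecules at B3LYP-D3(BJ)/def2-SVP in the gas phase. For the climb itself the calculation arrives at a barrier in electronic energy above the complex of the two partners at ωB97M-V/def2-TZVP//B3LYP-D3(BJ)/def2-SVP in the gas phase that comes to 41.5 kcal/mol. The blind forecast of 35.0 kcal/mol for the barrier in electronic energy above the complex of the two partners at ωB97M-V/def2-TZVP//B3LYP-D3(BJ)/def2-SVP in the gas phase lies 6.5 kcal/mol under the calculated value.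

What remains is the state of the bonds at the saddle point. The bond orders are of Wiberg's kind, in the IAO basis, at B3LYP-D3(BJ)/def2-SVP. The optimised structure has C5-C6 with a bond order of 0.29 at the transition state, C9-H5 with a bond order of 0.44 and C5-H5 with a bond order of 0.49. The bond inside partner A appears as C9-N3 with a bond order of 1.10. In terms of progress, C5-C6 has made 30% of its change in bond order, C9-H5 has made 48% of its change in bond order, and C5-H5 has made 49% of its change in bond order. On average the three forming and breaking bonds stand at 42% of their change in bond order, and the structure has a synchronicity of 0.85 at the transition state.

The motion at the saddle point comes next. Of the stretching of the three forming and breaking bonds in the imaginary mode, C9-H5 makes up 48%, and of the stretching of the three forming and breaking bonds in the imaginary mode, C5-H5 makes up 51%. Of the stretching of the three forming and breaking bonds in the imaginary mode, C5-C6 makes up 0%.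

On the position of the saddle point along the path, the blind forecast that the transition state would be central holds: the saddle point is central.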